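`N#C[C@@H:6]1[C:5](=O)[CH:7]=[C:9]1c1ccoc1`

The bonds to be made and broken lie among C5, C6, C7 and C9, the four carbons labelled in this reaction: `N#C[C@@H:6]1[C:5](=O)[CH:7]=[C:9]1c1ccoc1>>N#C/[CH:6]=[C:9](\c1ccoc1)[CH:7]=[C:5]=O`.

The step drawn here, read from left to right, is an electrocyclic ring opening of a cyclobutenone to a vinylketene.

What does the reactant look like? In `N#C[C@@H:6]1[C:5](=O)[CH:7]=[C:9]1c1ccoc1`, a four-membered ring runs from C5 to C6, on to C9, on to C7 and back to C5. C5 is the ring's carbonyl carbon: it carries the oxygen and no hydrogen. C7 and C9 share the ring's carbon-carbon double bond.

Which groups stand at the reacting atoms? C6 carries the cyano group and one hydrogen, and it is a stereocentre as drawn. C7 carries one hydrogen. C9 carries a furan ring, joined through one of the furan's carbons. Neither the cyano group nor the furan ring has a bond on the list of changes.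

Which bond is broken? C5-C6 breaks, the ring bond between the carbonyl carbon and the carbon that bears the cyano group. It is the one bond lost, and no bond forms between atoms that were apart in the reactant.

What becomes of the three remaining bonds among these atoms? C5-C7 rises to a double bond. C9-C6 rises to a double bond. C7-C9 drops to a single bond.

What is new in the product? The product, `N#C/[CH:6]=[C:9](/[CH:7]=[C:5]=O)c1ccoc1`, is an open chain with no four-membered ring. C5 is now the central carbon of a ketene, doubly bonded to oxygen and to C7. C6 now ends the chain, and its cyano group is drawn on the same side of the new double bond as the furan ring on C9.

Both barriers count from the minimum at the reactant end of the path, at B3LYP-D3(BJ)/def2-SVP in the gas phase, with geometries and harmonic frequencies of that level; in this class one molecule passes through the saddle point. Vibrations keep half a quantum each even at absolute zero: the zero-point energy; its change on the way to the saddle point goes into the barrier. This reaction's barrier: 17.2 kcal/mol in electronic energy, 15.8 kcal/mol with zero-point energy; the correction is -1.4 kcal/mol. In the 96 reactions counted for this class the median correction is -1.6 kcal/mol, four in five from -1.8 kcal/mol to -1.4 kcal/mol. What to try on a further reaction of the class: take off 1.6 kcal/mol, allow a margin of 0.2 kcal/mol; at least four cases in five stayed inside that. What the median correction gives here, 15.6 kcal/mol, misses the computed 15.8 kcal/mol by 0.2 kcal/mol: inside the margin.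

How often such an estimate holds was counted on some computed cases of the class; for further cases it may hold less often.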